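`C1CCc2c(C1)c[c:7]([c:1](OC)n2)[NH:3][C:5]([c:6]1ccc(cc1)C(C)(C)C)=[O:4]`

Beside C5-N3, the bond you asked about, the carbon end carries O4 and C6, and the nitrogen end carries H3 and C7. The molecule is `C1CCc2c(C1)c[c:7]([c:1](OC)n2)[NH:3][C:5]([c:6]1ccc(cc1)C(C)(C)C)=[O:4]`. The origin of coordinates and energies is a neural network potential, OrbMol v2. Now read the groups outward from that bond. C6 opens a benzene ring, and a tert-butyl group sits on the ring carbon opposite C6. C7 belongs to a pyridine ring. Its neighbour C1 bears a methoxy group and is bonded to the ring nitrogen, while the other neighbour of C7 is a ring carbon bearing hydrogen. A saturated carbon ring is fused to the pyridine on the edge away from C7. Thus far we have read only the connections, and the amide group joins the two aromatic rings through C5 and N3. The step is a turn about the carbon-nitrogen bond in an N-aryl amide. The drawing gives the bonds and leaves the motion open, and your question opens into several others. Which group faces O4 at each end of the path? Which way do the groups on N3 point halfway through the turn? Does N3 stay in a single plane on the way? What happens to the lengths of C5-N3 and C5-O4? Do the two aromatic rings stand still? What does the passage cost?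

Start with O4 and the two groups on N3. C7 and H3 trade places: C7 is on the side of O4 in the first minimum, H3 in the second minimum. In the first minimum the torsion angle O4-C5-N3-H3 is about 170°, at the saddle point 68°, in the second minimum about 10°, and the torsion O4-C5-N3-C7 goes from about 0° in the first minimum to -61° at the saddle point and to about -165° in the second minimum. At the saddle point both groups on N3 lean toward O4, one on each face of the carbonyl plane. Next, look at the atoms of the amide group itself. The total of the bond angles around N3 is 360° in the first minimum, about 340° in the transition structure and 360° in the second minimum. At the saddle point C5-N3 stands at 1.45 Å; it is 1.37 Å in the first minimum and 1.37 Å in the second minimum. C5-O4 is 1.22 Å in the first minimum, 1.20 Å in the transition structure and 1.22 Å in the second minimum. Now look at the aromatic rings on either side. A turn about C7-N3 comes with the motion, and the group joined through C5-C6 turns as well. The departure from flat about C7-N3 runs from about 5° in the first minimum to about 30° at the transition state and to about 30° in the second minimum.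

Last comes the cost of the whole passage. Barriers start from the first minimum, as gas-phase electronic energy, unless said otherwise. The path crosses a saddle point 14.8 kcal/mol above the start in electronic energy, and it carries a free energy barrier of 14.6 kcal/mol at 298 K and one atmosphere (low modes treated after Grimme). The path was traced from one initial conformer. The second minimum sits 3.9 kcal/mol above the first in electronic energy. In free energy at 298 K the end lies at 3.6 kcal/mol against the start. The molecule leaves the far well over a barrier of 10.9 kcal/mol in electronic energy for the way back. OrbMol v2 stands in for ωB97M-V with def2-TZVPD. Keep a further route in mind as you go back to the drawing. Just one of the two paths over the top was computed.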